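`[H]/N=[C:3](/C)[O:7][C:9](=O)[NH2:6]`

C3-N6 forms, and C3-O7 and C9-N6 break, in `[H]/N=[C:3](/C)[O:7][C:9](=O)[NH2:6]>>[H]/N=[C:3](/C)[NH2:6].O=[C:9]=[O:7]`. The class of this step gathers steps that start from one molecule, drawn from two public data sets and recomputed at one level, in each of which, as here, a carbon-nitrogen bond forms, a carbon-nitrogen bond breaks, a carbon-oxygen bond breaks and a carbon-oxygen single bond becomes a double bond. The class takes in which changing bonds share an atom and leaves out all else in a structure; in size the members go up to 10 non-hydrogen atoms.

The reactant is one open-chain molecule with no formal charge on any atom. C3 is an imine carbon: it carries a methyl group, a double bond to a nitrogen that bears one hydrogen, and a single bond to O7. O7 links C3 to C9. C9 is a carbonyl carbon with its own doubly bonded oxygen and a single bond to N6, the nitrogen of an amino group with two hydrogens. Read along the chain, N6 sits on C9, and C3 lies on the other side of O7. The amino group has to change carbons: C9-N6 breaks and C3-N6 forms. C3-O7 breaks as well, and C9-O7 rises to a double bond. At the saddle point the reacting atoms C3, O7, C9 and N6 form a ring of four atoms. Two molecules come out of one: acetamidine, in which C3 now bears N6 as an amino group, and carbon dioxide, in which C9 holds O7 and its other oxygen by double bonds.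

In this class one molecule passes through the saddle point; its barriers here are measured from the minimum at the reactant end of the path, at B3LYP-D3(BJ)/def2-SVP, gas phase, on that level's own geometries and harmonic frequencies. Vibrations keep half a quantum each even at absolute zero: the zero-point energy; its change on the way to the saddle point goes into the barrier. -1.6 kcal/mol: that is the correction of this step, whose barrier is 43.5 kcal/mol in electronic energy and 41.9 kcal/mol with zero-point energy. Among 123 steps of this class the correction runs from -2.9 kcal/mol to -1.2 kcal/mol in four cases of five, with -1.9 kcal/mol as its median; the step told here lies inside that range. An estimate for a further step of the class: its electronic barrier with 1.9 kcal/mol taken off, give or take 1.0 kcal/mol; at least four counted steps in five bear that out. Here: 41.6 kcal/mol with the median correction, 41.9 kcal/mol by the calculation: 0.3 kcal/mol apart, inside the margin.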